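Bonds to track in `CCC[C:8]1([C:3](=[O:9])[N-:7][Br:2])CC1>>CCC[C:8]1([N:7]=[C:3]=[O:9])CC1.[Br-:2]`: C8-N7 forms, C8-C3 breaks and N7-Br2 breaks. C3-N7 rises to a double bond. Reading the left side: C8 is a member of a three-membered ring and also bears a propyl chain, C3 is the carbonyl carbon with O9 on it, and N7 carries the formal negative charge and the bromine. On the right, C8 is bonded to N7, and the bromine has left as bromide.

The step drawn here, read from left to right, is a Hofmann rearrangement of an N-haloamide anion to an isocyanate and a halide ion.

My questions for later: how high is the saddle point between these two ends, and how many different numbers can honestly be called its barrier? What does each choice of energy, level and medium do to that number?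

To fix the convention, here the level is ωB97M-V/def2-TZVP//B3LYP-D3(BJ)/ma-def2-SVP (with p functions on hydrogen) in a conductor-like polarizable continuum model of water, energies are told in electronic energy and a barrier is measured from the reactant at its lowest located minimum, save where something else is named; the geometries were optimised in that medium too. The starting figure for this step is a barrier that comes to 19.2 kcal/mol above the reactant at its lowest located minimum, in electronic energy at ωB97M-V/def2-TZVP//B3LYP-D3(BJ)/ma-def2-SVP (with p functions on hydrogen) in a conductor-like polarizable continuum model of water.

Now the kinds of energy, one at a time. With zero-point energy the entry is a barrier that comes to 17.5 kcal/mol above the reactant at its lowest located minimum, in electronic energy with zero-point energy at ωB97M-V/def2-TZVP//B3LYP-D3(BJ)/ma-def2-SVP (with p functions on hydrogen) in a conductor-like polarizable continuum model of water. Enthalpy has a barrier that comes to 17.8 kcal/mol above the reactant at its lowest located minimum, in enthalpy at ωB97M-V/def2-TZVP//B3LYP-D3(BJ)/ma-def2-SVP (with p functions on hydrogen) in a conductor-like polarizable continuum model of water. Free energy brings a barrier that comes to 17.0 kcal/mol above the reactant at its lowest located minimum, in free energy (harmonic, 1 atm) at ωB97M-V/def2-TZVP//B3LYP-D3(BJ)/ma-def2-SVP (with p functions on hydrogen) in a conductor-like polarizable continuum model of water. Changing the standard state, the entry is a barrier that comes to 17.0 kcal/mol above the reactant at its lowest located minimum, in free energy (harmonic, 1 M) at ωB97M-V/def2-TZVP//B3LYP-D3(BJ)/ma-def2-SVP (with p functions on hydrogen) in a conductor-like polarizable continuum model of water.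

The treatment of low modes after Grimme places each vibration's entropy between that of a harmonic oscillator and that of a free rotor, the softer the vibration the closer to the rotor, while zero-point energy and enthalpy stay harmonic. With that treatment the entry is a barrier that comes to 17.0 kcal/mol above the reactant at its lowest located minimum, in free energy (low modes after Grimme, 1 atm) at ωB97M-V/def2-TZVP//B3LYP-D3(BJ)/ma-def2-SVP (with p functions on hydrogen) in a conductor-like polarizable continuum model of water. Its partner for the other standard state is a barrier that comes to 17.0 kcal/mol above the reactant at its lowest located minimum, in free energy (low modes after Grimme, 1 M) at ωB97M-V/def2-TZVP//B3LYP-D3(BJ)/ma-def2-SVP (with p functions on hydrogen) in a conductor-like polarizable continuum model of water.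

The level of the geometries has its own figures for these kinds. There, the barrier, counted from the reactant at its lowest located minimum, falls by 1.7 kcal/mol when electronic energy with zero-point energy takes the place of electronic energy at B3LYP-D3(BJ)/ma-def2-SVP (with p functions on hydrogen) in a conductor-like polarizable continuum model of water. Next, the barrier, counted from the reactant at its lowest located minimum, falls by 1.4 kcal/mol when enthalpy takes the place of electronic energy at B3LYP-D3(BJ)/ma-def2-SVP (with p functions on hydrogen) in a conductor-like polarizable continuum model of water. For the free energy, the barrier, counted from the reactant at its lowest located minimum, falls by 2.2 kcal/mol when free energy (harmonic, 1 atm) takes the place of electronic energy at B3LYP-D3(BJ)/ma-def2-SVP (with p functions on hydrogen) in a conductor-like polarizable continuum model of water.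

What does the level of theory do to the number? Level after level on the same structures (the saddle point and the minima on both sides, from B3LYP-D3(BJ)/ma-def2-SVP (with p functions on hydrogen)), the barrier in electronic energy above the reactant at its lowest located minimum in a conductor-like polarizable continuum model of water reads 14.7 kcal/mol at B3LYP-D3(BJ)/ma-def2-SVP (with p functions on hydrogen), 19.1 kcal/mol at M06-2X/def2-TZVP, 17.3 kcal/mol at PBE0-D3(BJ)/def2-TZVP and 19.2 kcal/mol at ωB97M-V/def2-TZVP.

And the medium? Going from the gas phase to a conductor-like polarizable continuum model of dichloromethane at B3LYP-D3(BJ)/ma-def2-SVP (with p functions on hydrogen), both on the geometries optimised in a conductor-like polarizable continuum model of water, in electronic energy, lowers the barrier, counted from the reactant at its lowest located minimum, by 5.7 kcal/mol. Then, going from the gas phase to a conductor-like polarizable continuum model of acetonitrile at B3LYP-D3(BJ)/ma-def2-SVP (with p functions on hydrogen), both on the geometries optimised in a conductor-like polarizable continuum model of water, in electronic energy, lowers the barrier, counted from the reactant at its lowest located minimum, by 6.5 kcal/mol. Lastly, going from the gas phase to a conductor-like polarizable continuum model of water at B3LYP-D3(BJ)/ma-def2-SVP (with p functions on hydrogen), both on the geometries optimised in a conductor-like polarizable continuum model of water, in electronic energy, lowers the barrier, counted from the reactant at its lowest located minimum, by 6.7 kcal/mol.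

Where the step leads: the isocyanate and bromide.

The step has a -40.4 kcal/mol reaction energy between the minima at the two ends of the path, in electronic energy at ωB97M-V/def2-TZVP//B3LYP-D3(BJ)/ma-def2-SVP (with p functions on hydrogen) in a conductor-like polarizable continuum model of water. It also has a -44.3 kcal/mol reaction energy between the minima at the two ends of the path, in electronic energy at B3LYP-D3(BJ)/ma-def2-SVP (with p functions on hydrogen) in a conductor-like polarizable continuum model of water.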